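`[Pd+:3](<-[OH:2][B-:1](O)([c:4]1sccc1)O)(<-[P:6](c1c(-c2c(cccc2OC)OC)cccc1)(C1CCCCC1)C1CCCCC1)[c:5]1cnn(c1[C@@H](C(=O)O)N)O`

Next to the metal I see a pyrazolyl ring on C5, a phosphorus donor at P6 and the oxygen O2 of a boronate. I write the step out: `[Pd+:3](<-[OH:2][B-:1](O)([c:4]1sccc1)O)(<-[P:6](c1c(-c2c(cccc2OC)OC)cccc1)(C1CCCCC1)C1CCCCC1)[c:5]1cnn(c1[C@@H](C(=O)O)N)O>>[Pd:3](<-[OH:2][B:1](O)O)([c:5]1c(n(O)nc1)[C@@H](C(=O)O)N)(<-[P:6](C1CCCCC1)(c1ccccc1-c1c(cccc1OC)OC)C1CCCCC1)[c:4]1sccc1`. The change drawn is a transmetalation from boron to palladium. The phosphine is dimethoxybiphenylyl dicyclohexylphosphine, bound through P6. The neural network potential OrbMol v2 supplied energies and geometries. The pyrazolyl ring carries a hydroxy group on a nitrogen and an amino acid arm on the ring carbon beside C5. On B1 I read O2, two hydroxy groups and a thienyl ring. The drawing leaves it out, but C4 bridges B1 and Pd3 from the start. This is one step of the cycle, from a complex treated as already formed. C4 leaves B1 for Pd3.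

The forecaster saw a tight, pre-organised contact, an anionic boronate and a cationic palladium already joined through O2, with the ring of Pd3, O2, B1 and C4 in place, and judged that only a slide of the thienyl group was needed. It reasoned that the electron-rich thienyl ring would shift easily, its pi system supporting the ipso carbon along the way, though it was probably mistaken to take that carbon, the nucleophilic site in this transfer, as electron-poor. It thought the phosphine opposite C4 would weaken the forming bond somewhat and keep the top of the barrier from coming very early, while the pyrazolyl group stayed put and the cyclohexyl groups added only mild crowding. That pointed to a modest barrier. It then weighed the end of the step, where boron turned neutral and trigonal, the charge separation collapsed, and a strong metal-carbon bond replaced a weak, polarised carbon-boron bond. The neutral acid, held only weakly opposite C5, took something back, yet it still foresaw a clearly exothermic step. At the top of the barrier it pictured the forming bond only a little longer than in the final form and the breaking bond well stretched.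

Now I turn to the calculation. Where do the groups stand? At the top of the barrier C4 stands opposite P6, and O2 opposite C5. Next I take the forming bond. In the starting form Pd3-C4 is 2.41 Å, at the top of the barrier 2.13 Å, in the final form 2.03 Å. On the forming bond at the transition state the forecaster said 2.18 Å, which is 0.05 Å too long. Then I take the breaking bond. In the starting form C4-B1 is 1.65 Å, at the top of the barrier 2.02 Å. The guess for the breaking bond at the transition state, 1.92 Å, was 0.10 Å too short. What do the other bonds on Pd3 do? Pd3-O2 is 2.12 Å in the starting form and 2.15 Å at the top of the barrier. Pd3-C5 stays at 1.97 Å throughout. Pd3-P6 moves from 2.26 Å in the starting form to 2.31 Å at the top of the barrier and to 2.38 Å in the final form. I also follow the angle at the metal. The angle C5-Pd3-C4 runs from 111° through 92° at the top of the barrier to 87°. The potential was fitted to ωB97M-V in def2-TZVPD. I come to the energies now. The scale is gas-phase electronic energy, from the first minimum. The path demands a climb of 9.4 kcal/mol to the saddle point. The path began from a single initial conformer. The forecast of 9.0 kcal/mol for the barrier was 0.4 kcal/mol too low. What about the end of the step? The step ends 1.8 kcal/mol below its start. I note 11.2 kcal/mol for the reverse step. The guess for end minus start, -17.0 kcal/mol, proved 15.2 kcal/mol too low.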